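Which bonds have to be made and broken when you read across `O=c1o[cH:6][cH:7][c:8](-c2ccccc2)[cH:2]1.Cl[C:1]#[CH:4]>>O=C1O[C@H:6]2[CH:7]=[C:8](c3ccccc3)[C@@H:2]1[C:1](Cl)=[CH:4]2`? The step drawn here, read from left to right, is a Diels-Alder reaction of a 2-pyrone with an alkyne. Start with what has to be made: C2-C1 and C6-C4, two new carbon-carbon bonds. And what has to be broken? No bond breaks outright; every other change is a change of bond order. Take the pyrone `O=c1[cH:2][c:8](-c2ccccc2)[cH:7][cH:6]o1` and write its ring with localised double bonds: you then have C7-C6 and C2-C8 as the two double bonds, with C8-C7 as the single bond between them. C7-C6 drops to a single bond, and so does C2-C8, while C8-C7 rises to a double bond. In the alkyne `[CH:4]#[C:1]Cl`, C1-C4 is the triple bond, and it drops to a double bond. What sits at the reacting atoms? C2 carries a hydrogen and is joined to the carbonyl carbon of the ring. C6 carries a hydrogen and is joined to the ring oxygen. C7 carries a hydrogen, and C8 carries the phenyl group. On the alkyne, C1 bears the chlorine and C4 bears a hydrogen. So the chlorine end of the alkyne is joined to the atom beside the carbonyl carbon, and the other end to the atom beside the ring oxygen. The product `O=C1O[C@@H:6]2[CH:4]=[C:1](Cl)[C@H:2]1[C:8](c1ccccc1)=[CH:7]2` is bicyclic: a new six-membered carbon ring runs through C2, C8, C7, C6, C4 and C1, and the carbonyl carbon and the ring oxygen form a bridge between C2 and C6, each of which now has four single bonds. Barriers from the separated molecules, in electronic energy, in the gas phase, on geometries optimised at B3LYP-D3(BJ)/def2-SVP. This step's barrier reads 24.9 kcal/mol at M06-2X/def2-TZVP and 24.0 kcal/mol at ωB97M-V/def2-TZVP, a move by -0.9 kcal/mol. Its class, 163 steps computed alike, has a median of -0.5 kcal/mol for that change, with eight of ten from -1.0 kcal/mol to -0.1 kcal/mol: this step lies inside that span. A small median move, -0.5 kcal/mol: what counts on a next step of this class computed alike is the allowance, 0.5 kcal/mol around the barrier at M06-2X/def2-TZVP with the median added: it held in eight of ten or more of these steps. This step's own sum, 24.4 kcal/mol, misses its barrier at ωB97M-V/def2-TZVP by 0.4 kcal/mol: within the allowance; taken as it is, the barrier at M06-2X/def2-TZVP misses that at ωB97M-V/def2-TZVP by 0.9 kcal/mol; this step is itself among the 163 steps counted.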